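Groups at the reacting atoms, straight off the drawing: `Cc1ccc([N:6]=[N+:9]=[N-:4])cc1.C[C:8]#[C:5]Br>>Cc1ccc(-[n:6]2[n:9][n:4][c:8](C)[c:5]2Br)cc1`. The step drawn here, read from left to right, is a 1,3-dipolar cycloaddition of an azide to an alkyne. On the left stand two molecules. One is para-tolyl azide: a benzene ring with a methyl group para to the azide is bonded to N6, next comes the central N9 with a formal plus charge, and the chain ends at N4 with a formal minus charge and no substituent. The other is bromopropyne: C5 bears bromine, C8 bears a methyl group, and a triple bond joins the two carbons. On the right stands one molecule, a five-membered ring of three nitrogens and two carbons, with no formal charges as drawn. Two bonds are new there: N6-C5 forms, and N4-C8 forms. The pairing is specific: the nitrogen bearing the tolyl ring is joined to the carbon bearing bromine, and the unsubstituted end nitrogen to the carbon bearing methyl. Gone are the triple bond between C5 and C8 and the azide's double bonds along N6, N9 and N4; those atoms remain neighbours, now as members of the ring. All energies are electronic energies in the gas phase; by reaction energy is meant the difference between the separate, relaxed molecules of the two sides; one set of geometries, optimised at B3LYP-D3(BJ)/def2-SVP, serves both levels. For this step the calculation gives a reaction energy of -71.1 kcal/mol at B3LYP-D3(BJ)/def2-SVP and of -64.6 kcal/mol at B3LYP-D3(BJ)/def2-TZVP: a shift of +6.5 kcal/mol. Within the class, over 427 counted steps, the same change of level shifts the reaction energy by +8.2 kcal/mol in the median, by +7.1 kcal/mol to +9.3 kcal/mol in eight of ten; this step is among those counted and lies under that span. Given a further step of the class, its reaction energy at B3LYP-D3(BJ)/def2-SVP plus 8.2 kcal/mol stands for the one at B3LYP-D3(BJ)/def2-TZVP, usually to within 1.1 kcal/mol, as far as that span reaches from the median; it is the shift's spread that the margin measures: how near either level comes to the true value is another matter. For this step the rule yields -71.1 kcal/mol plus 8.2 kcal/mol, that is -62.9 kcal/mol; at B3LYP-D3(BJ)/def2-TZVP the calculation gives -64.6 kcal/mol, a gap of 1.7 kcal/mol, outside the margin.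

How often such an estimate holds was counted on some computed cases of the class; for further cases it may hold less often.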